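In `N#C[C:5]#[N+:1][O-:9].C/[CH:4]=[N:6]/c1ccc([N+](=O)[O-])cc1>>C[C@@H:4]1[O:9][N:1]=[C:5](C#N)[N:6]1c1ccc([N+](=O)[O-])cc1` two bonds have to be made, C5-N6 and O9-C4. N6-C4 drops to a single bond. C5-N1, triple in the reactant, is drawn double in the product. The reactant `N#C[C:5]#[N+:1][O-:9]` carries a formal positive charge on N1 and a formal negative charge on O9, and in the product these two atoms are neutral. The product holds a ring of five atoms. Its members are C4, O9, N1, C5 and N6. The cyano group stands on C5, the methyl group on C4 and the nitrophenyl group on N6.

As drawn, from left to right, this step is a 1,3-dipolar cycloaddition of a nitrile oxide to an imine.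

How high is the saddle point that links these structures? What follows is electronic energy at ωB97M-V/def2-TZVP on geometries from B3LYP-D3(BJ)/def2-SVP in the gas phase, with each barrier counted from the separated molecules, wherever nothing else is named. For this step the calculation arrives at a barrier that comes to 10.6 kcal/mol above the separated molecules, in electronic energy at ωB97M-V/def2-TZVP//B3LYP-D3(BJ)/def2-SVP in the gas phase.

Two partners offer two starting points for such a count: the molecules apart, and the complex that they form on meeting. What number belongs to the second one? The same saddle point then carries a barrier that comes to 15.9 kcal/mol above the complex of the two partners, in electronic energy at ωB97M-V/def2-TZVP//B3LYP-D3(BJ)/def2-SVP in the gas phase.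

How far apart do the two starting points lie at the level that produced the geometries? Counted from the complex of the two partners the barrier in electronic energy at B3LYP-D3(BJ)/def2-SVP in the gas phase is 6.7 kcal/mol higher than counted from the separated molecules. Keep basis-set superposition in mind: with a double-zeta basis, partners that sit close use each other's basis functions, so the complex and the saddle point both come out a few kcal/mol too low relative to the separated molecules.

The structures now stay fixed, and only the method for the energy changes. What becomes of the barrier? Keeping the structures of the saddle point and of the minima on both sides as B3LYP-D3(BJ)/def2-SVP gave them, the barrier in electronic energy above the separated molecules in the gas phase is 8.1 kcal/mol at B3LYP-D3(BJ)/def2-SVP, 14.4 kcal/mol at B3LYP/6-31G(d), 10.5 kcal/mol at ωB97X-D/def2-SVP and 10.6 kcal/mol at ωB97M-V/def2-TZVP.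

Each shift can be read from the level that supplied the structures. From B3LYP-D3(BJ)/def2-SVP to B3LYP/6-31G(d)//B3LYP-D3(BJ)/def2-SVP the barrier, counted from the separated molecules, rises by 6.3 kcal/mol; both barriers are in electronic energy in the gas phase. From B3LYP-D3(BJ)/def2-SVP to ωB97X-D/def2-SVP//B3LYP-D3(BJ)/def2-SVP the barrier, counted from the separated molecules, rises by 2.4 kcal/mol; both barriers are in electronic energy in the gas phase.

Where does the step lead once the ring has closed? The step shows a reaction energy that comes to -37.1 kcal/mol between the minima at the two ends of the path, in electronic energy at ωB97M-V/def2-TZVP//B3LYP-D3(BJ)/def2-SVP in the gas phase. The same path has a reaction energy that comes to -28.5 kcal/mol between the minima at the two ends of the path, in electronic energy at B3LYP-D3(BJ)/def2-SVP in the gas phase.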